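Look at the two reactants as drawn, `C[C:2](=N)[CH3:1]` and `O[OH:3]`. C2 is the imine carbon: it bears a double bond to nitrogen and two methyl groups, and C1 is the carbon of one of them. O3 is one oxygen of the peroxide; it bears H3 and is bonded to the other oxygen, which has a hydrogen of its own. Now look at the products, `[CH4:1]` and `[H]/N=[C:2](/C)[O:3]O`. What has to change? C2-O3 forms and C1-H3 forms, while C1-C2 breaks and O3-H3 breaks. The reacting atoms C1, C2, O3 and H3 make a ring of four atoms at the saddle point.

What would you say with the structures alone? The forecaster reasoned that the addition of the peroxide oxygen to the imine carbon should be the easy part. It reasoned that a methyl group would be a very poor leaving group, and that the hydrogen could not be handed over in a nearly straight line within so small a ring. It therefore expected a very costly barrier. The forecaster thought that the methyl carbon would be a poor acceptor until its bond to the imine carbon had largely broken, so the hydrogen should still lie closer to oxygen than to carbon. It also expected the bond from oxygen to hydrogen to have lost a larger share of its bond order than the bond from carbon to hydrogen had won.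

The RGD1 data set gives the saddle point and the energies: electronic energies at B3LYP-D3/TZVP in the gas phase, each side as the set optimised it, each molecule on its own. Ours, on the set's geometries, are the bond orders (Wiberg, IAO basis) and the IAO charges, at B3LYP-D3(BJ)/def2-SVP. The set assigned the saddle point to this reaction with a trained classifier, and it reports no path followed from it at a DFT level.

Where does the hydrogen sit? The optimised saddle point has an O3-H3 distance of 1.30 Å at the transition state and a C1-H3 distance of 1.34 Å. The forecast of 1.20 Å for O3-H3 came out 0.10 Å too short, which counts as a hit. On the carbon side, the forecast of 1.45 Å for C1-H3 came out 0.11 Å too long, which counts as a hit. The two heavy-atom contacts of the ring come out as a C1-C2 distance of 2.15 Å and a C2-O3 distance of 2.11 Å.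

How far has each bond come? For the two breaking bonds, C1-C2 has made 68% of its change in bond order, and O3-H3 has made 61% of its change in bond order. For the two forming bonds, C1-H3 has made 45% of its change in bond order, and C2-O3 has made 27% of its change in bond order. At the transition state, C2-O3 is less advanced than C1-C2. As to the two bonds of the hydrogen, the blind forecast that O3-H3 would be further along than C1-H3 at the transition state has the numbers leaning in its favour: they put O3-H3 ahead, though not by enough on every measure for a firm call. Over the whole ring, the four forming and breaking bonds have made 50% of their change in bond order on average at the transition state, and the transition state is central.

How high is the climb? The calculation finds a barrier of 69.2 kcal/mol above the separate reactants. The blind forecast of 62.0 kcal/mol for the barrier came out 7.2 kcal/mol too low. Setting the two sides against each other gives a reaction energy that comes to -11.9 kcal/mol. For the way back, methane and the peroxy product face a reverse barrier of 81.0 kcal/mol above the separate products.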